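Take a look at what sits on the reacting atoms in this reaction: `CO/C=C(C(F)(F)F)/[CH:7]=[CH:9]\[CH:5]=[CH:4]/[CH3:3]>>CO/C=C(\C(F)(F)F)[CH2:7]/[CH:9]=[CH:5]\[CH:4]=[CH2:3]`. At one end of the chain you have C3, a methyl carbon that carries H3. At the other end you have C7, which is bonded to C9 and to a carbon bearing the trifluoromethyl group. That carbon is double-bonded to a carbon with a methoxy group. Between C3 and C7 you can count C4, C5 and C9.

What has to change? H3-C3 breaks and H3-C7 forms. C3-C4 and C5-C9 each rise to a double bond, while C4-C5 and C9-C7 each drop to a single bond. The step drawn here, read from left to right, is a [1,5]-sigmatropic hydrogen shift.

Now think about what you might expect from these structures alone. The forecaster reasoned that the cis inner double bonds would hold C3 and C7 close. No large change of shape should then be needed, and the path should run in one smooth stage through one transition state. The forecaster reasoned that saturating C7 would cut the conjugation into two separate pieces. The transition state should then be central, with H3 shared between C3 and C7. The forecaster judged that the trifluoromethyl group would do little to the barrier, and it thought the lost conjugation would nudge the barrier slightly upward. It reasoned that H3-C3 would have to lengthen before H3-C7 reached bonding distance, so H3-C3 should change first.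

Now you can walk the path with the calculation. Unless something else is named, an energy here is an electronic energy at B3LYP-D3(BJ)/def2-SVP in the gas phase, and a barrier is counted from the minimum at the reactant end of the path. Bond orders are Wiberg bond orders in the IAO basis. Keep your eye on the two bonds to the migrating atom, H3-C3 and H3-C7: at 9% of the stretch of the path in which the bonds change the electronic energy at B3LYP-D3(BJ)/def2-SVP in the gas phase is 18.7 kcal/mol above the minimum at the reactant end of the path, with H3-C7 at 2.01 Å (bond order 0.06), H3-C3 at 1.11 Å (0.88).

Where does the transition state lie? The transition state comes at 52% of the stretch of the path in which the bonds change. The blind forecast that the transition state would be central holds: judged by how far the bond changes have come at the transition state, 50% on average (under 40% early, over 60% late), the transition state is central; the per cent of the stretch says where it lies on the way, which is another measure.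

Do H3-C3 and H3-C7 change one after the other, or together? The blind forecast that H3-C3 would change before H3-C7 along the path does not hold: along the path H3-C3 and H3-C7 change together. H3-C3 is half changed at 51% of the stretch of the path in which the bonds change, and H3-C7 is half changed at 53% of that stretch.

How high is the pass that H3 has to cross? The calculation gives a 39.1 kcal/mol barrier in electronic energy above the minimum at the reactant end of the path at ωB97M-V/def2-TZVP//B3LYP-D3(BJ)/def2-SVP in the gas phase. The path's own profile has a 35.8 kcal/mol barrier in electronic energy above the minimum at the reactant end of the path at B3LYP-D3(BJ)/def2-SVP in the gas phase. The blind forecast of 35.0 kcal/mol for the barrier in electronic energy above the minimum at the reactant end of the path at B3LYP-D3(BJ)/def2-SVP in the gas phase came out 0.8 kcal/mol too low, which counts as a hit.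

Now look again at H3-C7 and H3-C3: at 74% of the stretch of the path in which the bonds change the electronic energy at B3LYP-D3(BJ)/def2-SVP in the gas phase is 26.2 kcal/mol above the minimum at the reactant end of the path, with H3-C7 at 1.15 Å (bond order 0.78), H3-C3 at 1.78 Å (0.13). At 74% of that stretch the path is not yet at its end: the energy there lies 21.4 kcal/mol above the minimum at the product end of the path. The calculation has a 4.8 kcal/mol reaction energy in electronic energy between the minima at the two ends of the path at B3LYP-D3(BJ)/def2-SVP in the gas phase.

And in how many stages does the path run? The blind forecast that the path would run in one stage holds: along the path the bonds change in one stage.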